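Note to self, groups on the reacting atoms as drawn: `CC(=O)[N-:3]/[N+:5](C)=[N:7]/C(F)(F)F.C[CH:6]=[CH2:4]>>CC(=O)[N:3]1[N:5](C)[N:7](C(F)(F)F)[CH2:4][C@@H:6]1C`. The step drawn here, read from left to right, is a 1,3-dipolar cycloaddition of an azimine to an alkene. In `CC(=O)[N-:3]/[N+:5](C)=[N:7]/C(F)(F)F` the chain of three nitrogens runs N3, N5, N7. N3 carries the acetyl group and the formal negative charge, N5 carries a methyl group and the formal positive charge, and N7 carries the trifluoromethyl group and is drawn double-bonded to N5. The alkene `[CH2:4]=[CH:6]C` is propene: C4 is its methylene end, and C6 is the other alkene carbon, with a methyl group and one hydrogen. Two bonds form in the same step: N7-C4 at the trifluoromethyl end of the chain, N3-C6 at the acetyl end. N5, the middle atom, gets no new bond. N7-N5 drops to a single bond, and C4-C6 drops to a single bond. At the saddle point the reacting atoms form a ring of five atoms, and the transition state is exo, with methyl as the reference group. The product `CC(=O)[N:3]1[C@@H:6](C)[CH2:4][N:7](C(F)(F)F)[N:5]1C` has no formal charges: N5 is a neutral nitrogen with three single bonds. C6 is a stereocentre there, drawn as one configuration. A solvent model enters by single points alone, on the geometries optimised in the gas phase; the zero of every barrier is the separated molecules; every barrier here is an electronic energy at B3LYP-D3(BJ)/def2-SVP. This step's barrier is 7.9 kcal/mol in the gas phase and 8.8 kcal/mol in a conductor-like polarizable continuum model of toluene: the change of medium shifts the barrier by +0.9 kcal/mol. Among the steps counted for the class, 203 in all, the median shift of the barrier is +2.3 kcal/mol; eight of ten lie between +1.0 kcal/mol and +3.5 kcal/mol; this step, itself counted, lies below that span. As for a further step of this class, its barrier in the gas phase plus 2.3 kcal/mol stands for the one in the conductor-like model of toluene, the margin being 1.3 kcal/mol, the farthest that the span runs from its median; the margin speaks of the shift alone and leaves open whether the continuum model is right; with 1.3 kcal/mol of margin on 2.3 kcal/mol, eight cases of ten share the sign of the shift, while its size runs from +1.0 kcal/mol to +3.5 kcal/mol. On the present step 7.9 kcal/mol plus 2.3 kcal/mol comes out at 10.2 kcal/mol, while the conductor-like model of toluene gives 8.8 kcal/mol; the two lie 1.4 kcal/mol apart, outside the margin; had nothing been added, only 0.9 kcal/mol would lie between the two: this step is served better without the rule. On the same geometries the more reliable ωB97M-V/def2-TZVP gives this step a gas-phase barrier of 15.7 kcal/mol.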